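In `COC(=O)[CH:7]=[N+:3]=[N-:1].c1coc([C:5]#[N:2])n1>>COC(=O)[C@@H:7]1[N:3]=[N:1][N:2]=[C:5]1c1ncco1`, a methyl ester group and one hydrogen sit on C7, next to the nitrogens N3 and N1, and C5 of the cyano group is bonded to the carbon of an oxazole ring that stands between the ring oxygen and the ring nitrogen.

The step drawn here, read from left to right, is a 1,3-dipolar cycloaddition of a diazo compound to a nitrile.

On the left stands `COC(=O)[CH:7]=[N+:3]=[N-:1]`, in which the chain of C7, N3 and N1 is drawn with two double bonds, the formal positive charge on N3 and the formal negative charge on the terminal N1. Its partner `[N:2]#[C:5]c1ncco1` has a triple bond between C5 and the terminal N2. On the right stands `COC(=O)[C@@H:7]1[N:3]=[N:1][N:2]=[C:5]1c1ncco1`, a compound without formal charges, built on a new five-membered ring of C7, N3, N1, N2 and C5: three nitrogens in a row and two carbons. Two bonds form: C7-C5 closes one side of the ring, and N1-N2 closes the other. No bond breaks as drawn. C7-N3 drops to a single bond, and C5-N2 drops to a double bond. C7, now bonded to four different partners, is drawn as a stereocentre with one configuration.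

A reaction energy is the difference between the separate, relaxed molecules of the two sides; the comparison is of electronic energies in the gas phase; the geometries come from B3LYP-D3(BJ)/def2-SVP and stay the same at both levels. At M06-2X/def2-TZVP this step's reaction energy is -7.3 kcal/mol; at ωB97M-V/def2-TZVP it is -12.4 kcal/mol, a shift of -5.1 kcal/mol. For this class (63 counted steps), the shift has its median at -4.5 kcal/mol; -5.3 kcal/mol to -3.9 kcal/mol holds eight of ten; this step is among those counted and lies inside that span. Given a further step of the class, take 4.5 kcal/mol off the value at M06-2X/def2-TZVP, and the result estimates its reaction energy at ωB97M-V/def2-TZVP; the margin is 0.8 kcal/mol (how far the span above reaches from its median); the margin is on the shift between the two levels alone, not on how accurate either level is. For this step the rule yields -7.3 kcal/mol less 4.5 kcal/mol, that is -11.8 kcal/mol, against -12.4 kcal/mol at ωB97M-V/def2-TZVP; the difference, 0.6 kcal/mol, is inside the margin.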